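`COC(=O)O[C:2]1=[CH:7][CH:1]=[CH:5][C@@:4]1(C)[CH:3]=O`

The reactant is built on a five-membered carbon ring. C4 is its one saturated ring atom and carries a methyl group and a formyl group, whose carbon is C3. One neighbour of C4 is C2, which bears the oxygen of a carbonate group and is double-bonded to C7. The other neighbour is C5, which carries a hydrogen and is double-bonded to C1. The reaction as drawn is `COC(=O)O[C:2]1=[CH:7][CH:1]=[CH:5][C@@:4]1(C)[CH:3]=O>>COC(=O)O[C:2]1=[C:4](C)[C@H:5]([CH:3]=O)[CH:1]=[CH:7]1`. The step drawn here, read from left to right, is a [1,5]-sigmatropic shift of an acyl group around a cyclopentadiene ring.

C3-C5 forms and C3-C4 breaks, so the formyl group moves from C4 to C5, and the methyl group stays on C4. The drawn ring bonds shift with it: C4-C2 and C1-C7 each rise to a double bond, while C5-C1 and C7-C2 each drop to a single bond. C5 becomes the saturated ring atom.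

The forecaster reasoned that both changing bonds involved the same migrating atom, C3. It concluded that the two bonds would change together in a single stage. At the transition state, C3 would bridge C4 and C5. The forecaster expected the product to lie close in energy to the reactant, which would make the transition state central. It argued that the carbonyl pi system of the formyl group could accept electron density from the diene in the bridged geometry. The forecaster expected a barrier below that of an alkyl migration and above that of a simple hydrogen shift.

For the energies along the path, unless something else is named, an energy here is an electronic energy at B3LYP-D3(BJ)/def2-SVP in the gas phase and a barrier is counted from the minimum at the reactant end of the path. For the bonds, the bond orders are of Wiberg's kind, in the IAO basis. The atom to follow is C3, shared by C3-C5 and C3-C4: at 3% of the stretch of the path in which the bonds change, the electronic energy at B3LYP-D3(BJ)/def2-SVP in the gas phase is 3.8 kcal/mol above the minimum at the reactant end of the path, with C3-C5 at 2.24 Å (bond order 0.10), C3-C4 at 1.58 Å (0.84).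

Where does the transition state lie? The transition state is reached at 41% of the stretch of the path in which the bonds change. The blind forecast that the transition state would be central holds: the two forming and breaking bonds have made 48% of their change in bond order at the transition state, on average: by that measure (under 40% early, over 60% late) it is central; where it lies on the way, in per cent of the stretch, is another measure.

How high is the transition state? The calculation gives a barrier of 14.7 kcal/mol above the minimum at the reactant end of the path, in electronic energy at ωB97M-V/def2-TZVP//B3LYP-D3(BJ)/def2-SVP in the gas phase. The path itself has a barrier of 14.0 kcal/mol above the minimum at the reactant end of the path, in electronic energy at B3LYP-D3(BJ)/def2-SVP in the gas phase. The blind forecast of 23.0 kcal/mol for the barrier in electronic energy above the minimum at the reactant end of the path at B3LYP-D3(BJ)/def2-SVP in the gas phase proved 9.0 kcal/mol too high.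

At what point of the stretch does each of the two bonds reach its midpoint? C3-C5 is half changed at 43% of the stretch of the path in which the bonds change, and C3-C4 is half changed at 40% of that stretch. Concerning the sequence, the blind forecast that the two bonds would change together along the path is left without a verdict here. The forecast that the path would run in one stage holds: along the path the bonds change in one stage.

Then, for C3-C5 and C3-C4, at 75% of the stretch of the path in which the bonds change, the electronic energy at B3LYP-D3(BJ)/def2-SVP in the gas phase is 3.7 kcal/mol above the minimum at the reactant end of the path, with C3-C5 at 1.58 Å (bond order 0.85), C3-C4 at 2.20 Å (0.11). The path goes on beyond the point at 75% of that stretch: the energy there is still 5.3 kcal/mol above the minimum at the product end of the path. The step has a reaction energy that comes to -1.6 kcal/mol between the minima at the two ends of the path, in electronic energy at B3LYP-D3(BJ)/def2-SVP in the gas phase.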